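`C/[C:3](N=O)=[CH:7]\[NH2:6]`

Two bonds to hydrogen define this step: C3-H7 forms and C7-H7 breaks. The reactant is `C/[C:3](N=O)=[CH:7]\[NH2:6]`, in which H7 sits on C7, the carbon that also carries the amino nitrogen N6. C7 is joined by a double bond to C3, and C3 bears a methyl group and a nitroso group.

The product is `C[CH:3](N=O)[C-:7]=[NH2+:6]`. The former H7 now stands on C3, so the hydrogen has moved from one carbon to its direct neighbour. C3-C7 drops to a single bond, and N6-C7 rises to a double bond. As drawn, C7 carries a formal negative charge and N6 a formal positive one.

What shape does the moving hydrogen impose? H7, C3 and C7 make up a three-membered ring at the transition state, and N6 lies outside that ring.

Several things are open. How high does the energy go? Where on the path does the top lie? How do the two bonds to H7 stand at either end of the stretch in which they change?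

Two conventions come ahead of any number. For the energies, what follows is electronic energy at B3LYP-D3(BJ)/def2-SVP in the gas phase wherever nothing else is named, with each barrier counted from the minimum at the reactant end of the path. For the electronic quantities, the charges are IAO charges and the bond orders are of Wiberg's kind, in the IAO basis.

Look at H7 near the reactant end, and at how it is held between its two carbons. In the calculation, at 10% of the stretch of the path in which the bonds change the electronic energy at B3LYP-D3(BJ)/def2-SVP in the gas phase is 50.5 kcal/mol above the minimum at the reactant end of the path, with C3-H7 at 1.69 Å (bond order 0.07), C7-H7 at 1.16 Å (0.81).

Does an intermediate interrupt the way from there? According to the computed profile, the path runs in one stage.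

Where is the top? On the computed path the transition state comes at 48% of the stretch of the path in which the bonds change. The thing to look at there is the pair of distances from H7 to its two carbons: at 48% of the stretch of the path in which the bonds change the electronic energy at B3LYP-D3(BJ)/def2-SVP in the gas phase is 73.5 kcal/mol above the minimum at the reactant end of the path, with C3-H7 at 1.33 Å (bond order 0.43), C7-H7 at 1.33 Å (0.43). As a verdict on its place, judged by how far the bond changes have come, the transition state is central.

How does each bond to H7 progress along the stretch? For the new bond, C3-H7 is half changed at 50% of the stretch of the path in which the bonds change. For the old one, C7-H7 is half changed at 45% of that stretch.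

How high is the top, then? The optimised saddle point gives a barrier in electronic energy above the minimum at the reactant end of the path at B3LYP-D3(BJ)/def2-SVP in the gas phase that comes to 73.5 kcal/mol. A single-point energy on the same geometries yields a barrier in electronic energy above the minimum at the reactant end of the path at ωB97M-V/def2-TZVP//B3LYP-D3(BJ)/def2-SVP in the gas phase that comes to 68.8 kcal/mol.

What remains is the product end. The things to look at are the contact that H7 still keeps with C7, its bond to C3, and the energy at which the molecule stands once the transfer is over. The calculation finds that at 98% of the stretch of the path in which the bonds change the electronic energy at B3LYP-D3(BJ)/def2-SVP in the gas phase is 55.8 kcal/mol above the minimum at the reactant end of the path, with C3-H7 at 1.12 Å (bond order 0.84), C7-H7 at 1.82 Å (0.06).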